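`CC(=O)[N-:6]/[N+:7](C)=[N:4]/C.CC(=O)O[CH:2]=[CH2:3]>>CC(=O)O[C@H:2]1[N:4](C)[N:7](C)[N:6](C(C)=O)[CH2:3]1`

`CC(=O)[N-:6]/[N+:7](C)=[N:4]/C.C1CC1[CH:2]=[CH2:3]>>CC(=O)[N:6]1[N:7](C)[N:4](C)[C@@H:2](C2CC2)[CH2:3]1`

One class holds both reactions shown: taken from left to right as drawn, either one is a 1,3-dipolar cycloaddition of an azimine to an alkene.

One group is swapped between the two: on C2 of the alkene, the acetoxy member has an acetoxy group, joined through its ester oxygen, and the cyclopropyl member has a cyclopropyl group, joined through a ring carbon. The left-hand side of each reaction holds two separate molecules. One is the same azimine in both members, a chain of three nitrogens: N6 carries the acetyl group and the formal negative charge, N7 carries a methyl group and the formal positive charge, and N4 carries a methyl group and is double-bonded to N7. The other is the alkene, with its double bond between C2 and C3 and a bare methylene end at C3. The right-hand side of each reaction holds one neutral molecule, a five-membered ring of C2, N4, N7, N6 and C3. N4-C2 and N6-C3 are new bonds there. No bond breaks as drawn: N4-N7 drops to a single bond, C2-C3 drops to a single bond, and the formal charges on N6 and N7 are gone. On both sides the changed group sits directly on an atom whose bonds change: on the left an alkene carbon, on the right the ring carbon bonded to N4.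

The four reaction energies are electronic energies, computed for the gas phase; lower means more negative or less positive, and a lower member is named only where the two differ by more than 1.0 kcal/mol; at neither level is a structure relaxed again: reactants and products stand as optimised at B3LYP-D3(BJ)/def2-SVP; right-hand side less left-hand side, taken between the separate, relaxed molecules of the two sides: that is either member's reaction energy.

At B3LYP-D3(BJ)/def2-SVP the reaction energy of the acetoxy member is -53.5 kcal/mol and that of the cyclopropyl member -46.8 kcal/mol: a difference of 6.7 kcal/mol, and the acetoxy member lies lower.

For the reaction energy at ωB97M-V/def2-TZVP the calculation returns -55.5 kcal/mol for the acetoxy member and -48.6 kcal/mol for the cyclopropyl member; the difference comes to 6.9 kcal/mol, and the lower value belongs to the acetoxy member.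

The difference, the cyclopropyl member's reaction energy less the acetoxy member's, is itself a reaction energy: that of a formal exchange, the cyclopropyl member's reaction run forwards and the acetoxy member's run backwards.

Putting ωB97M-V/def2-TZVP in place of B3LYP-D3(BJ)/def2-SVP shifts the acetoxy member's reaction energy by -2.0 kcal/mol and the cyclopropyl member's by -1.8 kcal/mol; the difference was +6.7 kcal/mol and becomes +6.9 kcal/mol: a change of 0.2 kcal/mol.

The count for this class covers 289 pairs built from 214 reactions: a reaction energy shifts by 1.4 kcal/mol in the median, a difference by 0.8 kcal/mol (sizes only); eight in ten differences change by 1.4 kcal/mol at most; a lower member can be named at B3LYP-D3(BJ)/def2-SVP in 224 pairs: at ωB97M-V/def2-TZVP the same member is lower in 203, the other in none, and the call is too close in 21; this pair is part of that count.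

Given a further pair from this class, estimate the difference at ωB97M-V/def2-TZVP by the one at B3LYP-D3(BJ)/def2-SVP; eight times out of ten the two lie within 1.4 kcal/mol; of the 224 ranked pairs the ranking survives in 203; the 0.8 kcal/mol of a difference compares with 1.4 kcal/mol for a reaction energy on its own: larger, though not double; whether either level is right in itself, these counts do not say.

The rule, applied to this pair, misses by 0.2 kcal/mol, within the 1.4 kcal/mol allowed; at B3LYP-D3(BJ)/def2-SVP as at ωB97M-V/def2-TZVP, the lower reaction energy belongs to the acetoxy member.

How often such an estimate holds was counted on some computed cases of the class; for further cases it may hold less often.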